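The bonds at issue in `CC(C)(C)/[N:6]=[CH:5]/[CH:8]=[CH:2]\[O:9][C:4](C)=O>>CC(C)(C)[N:6]([C:4](C)=O)/[CH:5]=[CH:8]\[CH:2]=[O:9]` are N6-C4, to be made, and O9-C4, to be broken. As drawn, from left to right, this step is a 1,5-shift of an acyl group from oxygen to nitrogen. The reactant is an enol acetate: O9 on C2 carries the acetyl group, whose carbonyl carbon C4 bears a methyl group and a doubly bonded oxygen. C2 is joined by a double bond to C8, C8 by a single bond to C5, and C5 by a double bond to N6, an imine nitrogen that carries a tert-butyl group. C5, C8 and C2 each bear one hydrogen. C5 and O9 are drawn cis on the C8-C2 double bond, and the tert-butyl group and C8 are drawn trans on the N6-C5 double bond. The product is an amide: N6 is bonded to the tert-butyl group, to C4 of the acetyl group and to C5, and O9 is the aldehyde oxygen on C2. N6-C5 drops to a single bond, C5-C8 rises to a double bond, C8-C2 drops to a single bond and C2-O9 rises to a double bond. N6 and C2 are drawn cis on the new C5-C8 double bond. A barrier is counted from the reactant at its lowest located minimum; barriers are told in electronic energy, at B3LYP-D3(BJ)/def2-SVP; the geometries are those optimised in the gas phase, and a solvent model enters by single-point energies on them. This step has a barrier of 13.7 kcal/mol in the gas phase and one of 13.0 kcal/mol in a conductor-like polarizable continuum model of toluene; the shift with the change of medium is -0.7 kcal/mol. Among the steps counted for the class, 155 in all, the barrier shifts by a median of -0.9 kcal/mol, in eight of ten steps by -1.5 kcal/mol to -0.2 kcal/mol; this step is one of the counted; it lies within that span. As for a further step of this class, the barrier in the conductor-like model of toluene is estimated as the one in the gas phase less 0.9 kcal/mol; the margin that goes with the estimate is 0.7 kcal/mol (so far does the span reach from its median); the margin speaks of the shift alone and leaves open whether the continuum model is right; at 0.7 kcal/mol the margin is over half of the median's 0.9 kcal/mol: the rule says which way the barrier shifts rather than how far. Carried out on this step, the rule gives 13.7 kcal/mol less 0.9 kcal/mol, that is 12.8 kcal/mol; computed in the conductor-like model of toluene, the barrier is 13.0 kcal/mol, and that leaves 0.2 kcal/mol, inside the margin; with nothing taken off the gap would be 0.7 kcal/mol.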